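Notes to self, reading straight off the drawing: `C[C:3]#[N+:5][O-:1].COc1ccc(C[C:7]#[CH:2])cc1>>COc1ccc(C[c:7]2[o:1][n:5][c:3](C)[cH:2]2)cc1`. On the left partner, a methyl group sits on C3, and C3 is triple-bonded to N5. N5 carries the formal plus charge and is joined to O1, which carries the formal minus charge. This molecule is acetonitrile oxide, with the reacting atoms C3 and O1 at the two ends of a three-atom chain. The right partner is an alkyne. Its C7 bears a methylene group, and that methylene leads to a benzene ring with a methoxy group para to it. C2, the other end of the triple bond, bears a hydrogen. Two pairings of the ends exist, and the one drawn puts the substituted alkyne carbon on oxygen. Here is what happens at these atoms: C3-C2 forms, O1-C7 forms, and nothing breaks as drawn. C3-N5 drops from a triple to a double bond, and C2-C7 drops from a triple to a double bond as well. The product is an isoxazole, a new five-membered ring with oxygen and nitrogen side by side. In it, the formal charges on N5 and O1 are gone, O1 is a ring oxygen between N5 and C7, and C2 is the one ring carbon with a hydrogen. The numbers of 42 reactions of our own computing, each, as drawn, a 1,3-dipolar cycloaddition of a nitrile oxide to an alkyne, stand together on a card (a summary in numbers, counted over reactions of one class) of this reaction's class; they all pair a nitrile oxide with a terminal alkyne; where a reaction has more than one path, the card counts the one that bonds the substituted carbon of the alkyne to the oxygen end of the dipole. Energies are electronic energies at ωB97M-V/def2-TZVP//B3LYP-D3(BJ)/def2-SVP in the gas phase; a barrier counts from the separated molecules. The card's barriers: median 11.2 kcal/mol; eight in ten from 8.6 kcal/mol to 14.7 kcal/mol. As an estimate for a member left out, the median of the others has a mean absolute error of 2.3 kcal/mol; for 50% of the members it lies within two kcal/mol. This reaction's own estimate, made without it, is 11.1 kcal/mol. This reaction's calculated barrier is 14.5 kcal/mol. The range of eight in ten of the card's barriers has this one inside it. The estimate is 3.4 kcal/mol too low; this miss is larger than the card's mean error, 2.3 kcal/mol. At the saddle point, the card has C3-C2 between 2.10 Å and 2.21 Å in eight of ten reactions and estimates 2.16 Å; calculated: 2.22 Å; the card has O1-C7 between 2.39 Å and 3.02 Å in eight of ten reactions and estimates 2.68 Å; calculated: 2.41 Å.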